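`C[c:2]1[n:1][n:4][cH:3][n:10][n:7]1.[CH2:8]=[CH2:6]>>C[C@@:2]12[N:1]=[N:4][C@@H:3]([N:10]=[N:7]1)[CH2:6][CH2:8]2`

`C[c:2]1[n:1][n:4][cH:3][n:10][n:7]1.C1CC1[CH:8]=[CH2:6]>>C[C@@:2]12[N:1]=[N:4][C@@H:3]([N:10]=[N:7]1)[CH2:6][C@H:8]2C1CC1`

One class holds both reactions shown: taken from left to right as drawn, either one is a Diels-Alder reaction of an azine with an alkene or allene.

The single change between the two structures is one group: the hydrogen member has a hydrogen atom where the cyclopropyl member has a cyclopropyl group. On the left-hand side of each reaction stand two molecules: a six-membered ring of four nitrogen atoms and two carbon atoms, with a methyl group on C2 and a hydrogen atom on C3, and an alkene with its double bond between C8 and C6. On the right-hand side stands one bicyclic molecule, in which the bridgeheads C2 and C3 are joined by three bridges of two atoms each: N1-N4, N7-N10 and C8-C6. In both reactions, C2-C8 forms and C3-C6 forms. No pair of bonded atoms comes apart; the other changes are changes of bond order. C8-C6 drops to a single bond. C2-N1, C2-N7, N4-C3 and N10-C3 each drop to a single bond. N1-N4 rises to a double bond; N7-N10 rises to a double bond as well. The cyclopropyl group stands directly on an atom whose bonds change, on both sides: on the left-hand side on C8 at one end of the double bond, on the right-hand side on C8 in the two-carbon bridge, where C8 carries the new bond to C2.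

A reaction energy is, for both members, the difference between the separate, relaxed molecules of the two sides, left-hand side subtracted from right-hand side; lower means more negative or less positive, and a lower member is named only where the two differ by more than 1.0 kcal/mol; the reaction energies compared are electronic ones, for the gas phase; at neither level is a structure relaxed again: reactants and products stand as optimised at B3LYP-D3(BJ)/def2-SVP.

The reaction energies at M06-2X/def2-TZVP are -26.1 kcal/mol (the hydrogen member) and -23.3 kcal/mol (the cyclopropyl member); the hydrogen member's reaction energy is the lower of the two, by 2.8 kcal/mol.

At ωB97M-V/def2-TZVP the reaction energy of the hydrogen member is -27.8 kcal/mol and that of the cyclopropyl member -25.9 kcal/mol; the hydrogen member's reaction energy is the lower of the two, by 1.9 kcal/mol.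

Run the cyclopropyl member's reaction forwards and the hydrogen member's backwards, on paper: the energy of that exchange is the cyclopropyl member's reaction energy less the hydrogen member's.

Between M06-2X/def2-TZVP and ωB97M-V/def2-TZVP the shifts in reaction energy are -1.7 kcal/mol for the hydrogen member, -2.6 kcal/mol for the cyclopropyl member; the difference reads +2.8 kcal/mol at M06-2X/def2-TZVP and +1.9 kcal/mol at ωB97M-V/def2-TZVP and so changes by 0.9 kcal/mol.

For 319 counted pairs from 277 reactions of the class, the median shift of a reaction energy is 2.9 kcal/mol in size, the median change of a difference 0.3 kcal/mol; eight in ten differences change by 0.7 kcal/mol or less; a lower member can be named at M06-2X/def2-TZVP in 234 pairs: at ωB97M-V/def2-TZVP the same member is lower in 206, the other in none, and the call is too close in 28; this pair was itself counted for the class.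

If a further pair from the class is to be judged, the difference at M06-2X/def2-TZVP is kept as the estimate at ωB97M-V/def2-TZVP, with 0.7 kcal/mol either way covering eight cases out of ten; of the 234 ranked pairs the ranking survives in 206; single reaction energies are shifted at least twice as much, 2.9 kcal/mol against 0.3 kcal/mol in the median; whether either level is right in itself, these counts do not say.

This pair's own difference changes by 0.9 kcal/mol between the two settings, outside the rule's 0.7 kcal/mol; the hydrogen member stays the lower member, at M06-2X/def2-TZVP and at ωB97M-V/def2-TZVP.

How often such an estimate holds was counted on some computed cases of the class; for further cases it may hold less often.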